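`O=C([C@@H]1C[C@@H:8]2[N:4]=[N:6][C@H:3]1[CH:9]=[N:7]2)C(F)(F)F`

Notes to self, structures first. The trifluoroacetyl group is attached to the ring carbon next to C3, and a methylene carbon links that ring carbon to C8. C3 and C8 each carry one hydrogen. N6 is bonded to C3, N4 is bonded to C8, and those two nitrogens are doubly bonded to each other. C9 is attached to C3 and doubly bonded to N7, and N7 closes back to C8. So C3 and C8 are joined by three bridges of two atoms each.

The step as drawn: `O=C([C@@H]1C[C@@H:8]2[N:4]=[N:6][C@H:3]1[CH:9]=[N:7]2)C(F)(F)F>>O=C([C@@H]1C[CH:8]=[N:7][CH:9]=[CH:3]1)C(F)(F)F.[N:6]#[N:4]`.

As drawn, from left to right, this step is a retro-Diels-Alder loss of dinitrogen from the bicyclic adduct of an azine and an alkene.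

Reading the two sides against each other, C3-N6 and N4-C8 break. N6-N4 ends as the triple bond of the departing dinitrogen. C3-C9 rises to a double bond, C8-N7 rises to a double bond, and N7-C9 drops to a single bond.

The forecaster reasoned that dinitrogen would be an excellent leaving group because of its strong triple bond. The forecaster argued that opening the bicyclic skeleton should ease the loss further. For the overall energy, the forecaster reasoned that the new triple bond and the conjugated ring would outweigh the two carbon-nitrogen single bonds given up.

Convention from here on: unless the sentence names something else, read every energy as electronic energy at ωB97M-V/def2-TZVP on geometries from B3LYP-D3(BJ)/def2-SVP in the gas phase and every barrier as measured from the minimum at the reactant end of the path.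

How high is the saddle point, then? The calculation finds a 10.8 kcal/mol barrier at ωB97M-V/def2-TZVP//B3LYP-D3(BJ)/def2-SVP in the gas phase, in electronic energy, above the minimum at the reactant end of the path. The blind forecast of 22.0 kcal/mol for the barrier in electronic energy above the minimum at the reactant end of the path at ωB97M-V/def2-TZVP//B3LYP-D3(BJ)/def2-SVP in the gas phase turned out 11.2 kcal/mol too high.

Now the same saddle point in other kinds of energy. Next comes an 8.8 kcal/mol barrier at ωB97M-V/def2-TZVP//B3LYP-D3(BJ)/def2-SVP in the gas phase, in electronic energy with zero-point energy, above the minimum at the reactant end of the path. For comparison, at B3LYP-D3(BJ)/def2-SVP in the gas phase, electronic energy with zero-point energy in place of electronic energy lowers the barrier, counted from the minimum at the reactant end of the path, by 2.0 kcal/mol. Enthalpy gives a 9.1 kcal/mol barrier at ωB97M-V/def2-TZVP//B3LYP-D3(BJ)/def2-SVP in the gas phase, in enthalpy, above the minimum at the reactant end of the path. Likewise, at B3LYP-D3(BJ)/def2-SVP in the gas phase, enthalpy in place of electronic energy lowers the barrier, counted from the minimum at the reactant end of the path, by 1.7 kcal/mol.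

The free energy of activation is the free-energy difference between the saddle point and the reactant minimum, the quantity that enters a rate expression. Here the calculation has an 8.7 kcal/mol barrier at ωB97M-V/def2-TZVP//B3LYP-D3(BJ)/def2-SVP in the gas phase, in free energy (harmonic, 1 atm), above the minimum at the reactant end of the path. Again for comparison, at B3LYP-D3(BJ)/def2-SVP in the gas phase, free energy (harmonic, 1 atm) in place of electronic energy lowers the barrier, counted from the minimum at the reactant end of the path, by 2.1 kcal/mol. Treating the low modes after Grimme yields an 8.7 kcal/mol barrier at ωB97M-V/def2-TZVP//B3LYP-D3(BJ)/def2-SVP in the gas phase, in free energy (low modes after Grimme, 1 atm), above the minimum at the reactant end of the path. Moving the standard state yields an 8.7 kcal/mol barrier at ωB97M-V/def2-TZVP//B3LYP-D3(BJ)/def2-SVP in the gas phase, in free energy (harmonic, 1 M), above the minimum at the reactant end of the path. Making both changes yields an 8.7 kcal/mol barrier at ωB97M-V/def2-TZVP//B3LYP-D3(BJ)/def2-SVP in the gas phase, in free energy (low modes after Grimme, 1 M), above the minimum at the reactant end of the path.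

What does the choice of functional and basis set do, with the geometries kept?

Level after level on the same structures (the saddle point and the minima on both sides, from B3LYP-D3(BJ)/def2-SVP), the barrier in electronic energy above the minimum at the reactant end of the path in the gas phase reads 7.4 kcal/mol at B3LYP-D3(BJ)/def2-SVP, 6.2 kcal/mol at B3LYP-D3(BJ)/def2-TZVP, 9.4 kcal/mol at M06-2X/def2-TZVP, 10.1 kcal/mol at PBE0-D3(BJ)/def2-TZVP and 10.8 kcal/mol at ωB97M-V/def2-TZVP. Taken one by one, in electronic energy in the gas phase, the change from B3LYP-D3(BJ)/def2-SVP to B3LYP-D3(BJ)/def2-TZVP//B3LYP-D3(BJ)/def2-SVP lowers the barrier, counted from the minimum at the reactant end of the path, by 1.2 kcal/mol. Next, in electronic energy in the gas phase, the change from B3LYP-D3(BJ)/def2-SVP to M06-2X/def2-TZVP//B3LYP-D3(BJ)/def2-SVP raises the barrier, counted from the minimum at the reactant end of the path, by 2.0 kcal/mol. Finally, in electronic energy in the gas phase, the change from B3LYP-D3(BJ)/def2-SVP to PBE0-D3(BJ)/def2-TZVP//B3LYP-D3(BJ)/def2-SVP raises the barrier, counted from the minimum at the reactant end of the path, by 2.7 kcal/mol.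

Where does the step lead? It lands on a -37.0 kcal/mol reaction energy at ωB97M-V/def2-TZVP//B3LYP-D3(BJ)/def2-SVP in the gas phase, in electronic energy, between the minima at the two ends of the path. The geometry's own level has a -34.9 kcal/mol reaction energy at B3LYP-D3(BJ)/def2-SVP in the gas phase, in electronic energy, between the minima at the two ends of the path. The blind forecast of -45.0 kcal/mol for the reaction energy in electronic energy between the minima at the two ends of the path at ωB97M-V/def2-TZVP//B3LYP-D3(BJ)/def2-SVP in the gas phase turned out 8.0 kcal/mol too low.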